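How high is the barrier for this step, and what does its transition state look like?

Let us begin with what the forecaster could see and what it could not. It had the structures, the bonds that change, the level, the medium and the question. It had no number from the calculation. Here is the step as drawn: `CCC[c:2]1cc[c:7]([O:3][CH2:9][CH:6]=[CH2:1])[cH:11][cH:8]1>>CCC[C:2]1=[CH:8][C@H:11]([CH2:1][CH:6]=[CH2:9])[C:7](=[O:3])C=C1`.

Read the left side with me. O3 links the ring carbon C7 to the methylene carbon C9. C9 is bonded to C6, and C6 carries a double bond to the end carbon C1. C11 is a ring carbon next to C7 and bears a hydrogen. On the right side, C11 is tetrahedral and carries the three-carbon chain through C1. So C11-C1 forms and O3-C9 breaks, while C7-O3 rises to a double bond, C9-C6 rises to a double bond and C6-C1 drops to a single bond.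

As drawn, from left to right, this step is a Claisen-type [3,3]-sigmatropic rearrangement of an allyl vinyl or allyl aryl ether, sulfide or amine.

The ring of the transition state holds six atoms: O3, C9, C6, C1, C11 and C7. They lie roughly as in the boat form of cyclohexane.

The forecaster reasoned from two costs. It thought the ring would have to give up its stabilization as C11 becomes tetrahedral. It also expected the boat to lose some of the favourable orbital overlap of a chair. The forecaster concluded that these two costs would fix its figure for the barrier. The forecaster reasoned that the carbonyl developing on C7 would stabilize the product, so the transition state should sit in the middle of the path. For the geometry, the forecaster judged that a boat should tend to a more dissociative arrangement than a chair. It expected both O3-C9 and C11-C1 to be stretched at the saddle point, and it guessed a length for each.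

Now to the calculation, starting with the new bond. The product has C11-C1 measuring 1.57 Å at the product end of the path, and the optimised saddle point has C11-C1 measuring 2.28 Å at the transition state. The forecast of 2.28 Å for C11-C1 came out exactly right, which counts as a hit.

Next comes the bond to oxygen. The path takes it from O3-C9 measuring 1.42 Å at the reactant end of the path to O3-C9 measuring 2.22 Å at the transition state. The forecast of 1.98 Å for O3-C9 came out 0.24 Å too short.

How far has each bond come at that point? Here, charges are IAO charges and bond orders are Wiberg bond orders in the IAO basis, at B3LYP-D3(BJ)/def2-SVP. The saddle point has a C11-C1 bond order of 0.34 at the transition state and an O3-C9 bond order of 0.24. Elsewhere in the ring it has a C7-O3 bond order of 1.47 and a C9-C6 bond order of 1.54. C11-C1 has made 36% of its change in bond order, and O3-C9 has made 74% of its change in bond order. The two forming and breaking bonds have made 55% of their change in bond order on average. The blind forecast that the transition state would be central holds: this is a central transition state.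

At the transition state, C11-C1 is less advanced than O3-C9, and along the path O3-C9 changes before C11-C1. The path has a single stage.

The charges at the two ends of the breaking bond are worth a look as well. At the oxygen the path runs from O3 with a charge of -0.33 e at the reactant end of the path to O3 with a charge of -0.46 e at the transition state. On the carbon side it runs from C9 with a charge of -0.04 e at the reactant end of the path to C9 with a charge of -0.17 e at the transition state.

That leaves the energies, and your first question. For these, unless something else is named, barriers are counted from the reactant at its lowest located minimum and given in electronic energy, in the gas phase, at PBE0-D3(BJ)/def2-SVP//B3LYP-D3(BJ)/def2-SVP. The step comes with a reaction energy of 8.9 kcal/mol at PBE0-D3(BJ)/def2-SVP//B3LYP-D3(BJ)/def2-SVP in the gas phase, in electronic energy, between the reactant and the product, each at its lowest located minimum. For the climb itself, the calculation gives a barrier of 41.8 kcal/mol at PBE0-D3(BJ)/def2-SVP//B3LYP-D3(BJ)/def2-SVP in the gas phase, in electronic energy, above the reactant at its lowest located minimum. The blind forecast of 37.0 kcal/mol for the barrier in electronic energy above the reactant at its lowest located minimum at PBE0-D3(BJ)/def2-SVP//B3LYP-D3(BJ)/def2-SVP in the gas phase came out 4.8 kcal/mol too low.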